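How far has each new bond come at the top of this step, and which of the two stands further along? We write the step on the board as drawn: `C1COC([C:4]#[N+:1][S-:9])O1.C1C[C:3](=[O:8])CCO1>>C1C[C:3]2(CCO1)[C:4](C1OCCO1)=[N:1][S:9][O:8]2`. As drawn, from left to right, this step is a 1,3-dipolar cycloaddition of a nitrile sulfide to a carbonyl group. This way round is one of two ways in which these two partners could add; calculation alone does not settle which way such partners take in an experiment. To keep the names straight, partner A is `[S-:9][N+:1]#[C:4]C1OCCO1`, which bears N1, C4 and S9, and partner B is `[O:8]=[C:3]1CCOCC1`, which bears C3 and O8.

Let us read the drawing slowly. In partner A, C4 carries a five-membered ring with two oxygens, and it is triply bonded to N1, which bears a formal positive charge. S9 bears the formal negative charge. Partner B is a six-membered ring with one ether oxygen, and its carbonyl group is made of C3 and O8. On the right of the arrow stands a new five-membered ring. Two bonds form, C4-C3 and S9-O8. C3-O8 drops to a single bond, and C4-N1, drawn triple on the left, is drawn double on the right.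

So what do we ask of the saddle point? How long are the new bonds there? The optimised structure has 1.97 Å for C4-C3 and 2.51 Å for S9-O8 at the transition state. Beside these we write the product, with C4-C3 at 1.53 Å at the product end of the path and S9-O8 at 1.71 Å.

Lengths alone give us no common scale for two different bonds, so we need a second measure. Charges are IAO charges and bond orders are Wiberg bond orders in the IAO basis, at B3LYP-D3(BJ)/def2-SVP. The saddle point has a C4-C3 bond order of 0.43 at the transition state and an S9-O8 bond order of 0.25. C4-C3 stands at 45% of its change in bond order, and S9-O8 stands at 29% of its change in bond order. At the transition state, C4-C3 is further along than S9-O8. And what of the two bonds that lose order? There we find a C3-O8 bond order of 1.49 at the transition state and a C4-N1 bond order of 2.03. This is an early transition state, and the path has a single stage.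

Where does charge move as the partners meet? On S9 we read -0.11 e on S9 at the reactant end of the path and 0.23 e on S9 at the transition state. On O8 we read -0.40 e on O8 at the reactant end of the path and -0.48 e on O8 at the transition state. On C3 we read 0.39 e on C3 at the reactant end of the path and 0.27 e on C3 at the transition state. Which pairing of frontier orbitals lies closer? The gap from the HOMO of partner A to the LUMO of partner B at B3LYP-D3(BJ)/def2-SVP, 5.3 eV, is smaller than the gap from the HOMO of partner B to the LUMO of partner A at B3LYP-D3(BJ)/def2-SVP, 6.1 eV.

Now we come to the energy. The level is ωB97M-V/def2-TZVP//B3LYP-D3(BJ)/def2-SVP in the gas phase, the energies are given in electronic energy and a barrier is counted from the complex of the two partners, unless something else is named. The calculation gives a barrier of 28.1 kcal/mol above the complex of the two partners, in electronic energy at ωB97M-V/def2-TZVP//B3LYP-D3(BJ)/def2-SVP in the gas phase. What does it cost to bend each partner into shape? The electronic distortion energy of partner A at B3LYP-D3(BJ)/def2-SVP in the gas phase, 18.7 kcal/mol, is larger than that of partner B, 14.3 kcal/mol. For the two partners apart, the 18.7 kcal/mol of electronic energy to distort partner A, the 14.3 kcal/mol of electronic energy to distort partner B and the electronic interaction energy of -18.7 kcal/mol between them add up to the barrier of 14.3 kcal/mol in electronic energy above the separated molecules at B3LYP-D3(BJ)/def2-SVP in the gas phase. Where does the step end? It ends with a reaction energy that comes to -19.7 kcal/mol between the minima at the two ends of the path, in electronic energy at ωB97M-V/def2-TZVP//B3LYP-D3(BJ)/def2-SVP in the gas phase.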